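Start with the groups on and next to the reacting atoms in this drawing: `C[C:2](=[O:4])[C:9](c1cccnc1)=[C:7]=[O:8].[CH:10]#[CH:5]>>C[c:2]1[o:4][cH:10][cH:5][c:7](=[O:8])[c:9]1-c1cccnc1`. The step drawn here, read from left to right, is a [4+2] cycloaddition of an alpha-oxoketene with an alkyne to a 4H-pyran-4-one.

What sits on the ketene unit? In the left-hand molecule, C9 bears a pyridine ring, joined through the ring carbon next but one to the nitrogen, and an acetyl group, whose carbonyl carbon is C2, with a methyl group on it and O4 as its oxygen. C9 is doubly bonded to C7, and C7 is doubly bonded to O8. And the partner? It is acetylene, with one hydrogen on each of C10 and C5.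

What is new on the right? Two bonds form: O4-C10 and C7-C5. No bond breaks as drawn. Three drawn bonds of the alpha-oxoketene change their order: C2-C9 rises to a double bond, O4-C2 drops to a single bond, and C9-C7 drops to a single bond. You also find C10-C5, a triple bond on the left, as a double bond on the right. The product is a six-membered ring with O4 as its ring oxygen and O8 as the carbonyl oxygen on C7, and it has the methyl group on C2 and the pyridine ring on C9.

Both levels are run on one set of geometries, from B3LYP-D3(BJ)/def2-SVP; reaction energies are differences between the separate, relaxed molecules of the two sides; the comparison is of electronic energies in the gas phase. For this step the calculation gives a reaction energy of -60.9 kcal/mol at B3LYP/def2-SVP and of -66.4 kcal/mol at B3LYP-D3(BJ)/def2-SVP; the shift is -5.5 kcal/mol. Within the class, over 277 counted steps, the median shift is -6.0 kcal/mol, with eight of ten between -7.2 kcal/mol and -4.8 kcal/mol; among those counted, this step lies inside that span. For a further step of this class, its reaction energy at B3LYP/def2-SVP less 6.0 kcal/mol stands for the one at B3LYP-D3(BJ)/def2-SVP, give or take 1.2 kcal/mol, as far as that span reaches from the median; that margin is on the change of level alone. For this step the rule yields -60.9 kcal/mol less 6.0 kcal/mol, that is -66.9 kcal/mol; the calculation at B3LYP-D3(BJ)/def2-SVP has -66.4 kcal/mol, 0.5 kcal/mol away, inside the margin.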